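`F[B-:7](F)([CH2:5][CH:8]=[CH2:4])[N+:6](C1CC1)=[CH2:3]`

A: The ring in which the bonds change runs through six atoms, C3, N6, B7, C5, C8 and C4, and the step is drawn as `F[B-:7](F)([CH2:5][CH:8]=[CH2:4])[N+:6](C1CC1)=[CH2:3]>>F[B:7](F)[N:6](C1CC1)[CH2:3][CH2:4][CH:8]=[CH2:5]`.
B: What does that drawing ask of the bonds?
A: The step drawn here, read from left to right, is a transfer of the allyl group from boron to the imine carbon within the adduct of an allylborane with an imine, over a ring of six, giving an aminoborane.
A: So C4-C3 forms and C5-B7 breaks. C8-C5 gains double-bond character, while C4-C8 and N6-C3 each drop to a single bond.
B: And what sits on the reacting atoms?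
A: N6 carries the cyclopropyl group and the formal plus charge, B7 the two fluorines and the formal minus charge. C3 and C4 are both methylene ends.
B: Then two things are open. Does the allyl group cross in one passage, or does an intermediate lie on the way? And what do the two bonds look like at the saddle point?
A: The optimised saddle point has a single imaginary frequency of 453i cm-1 and C4-C3 at 2.12 Å and C5-B7 at 1.90 Å at the transition state. Its ring of six is a boat.
B: What are those lengths to be read against?
A: The calculation has C5-B7 at 1.62 Å at the reactant end of the path and C4-C3 at 1.54 Å at the product end of the path. The bond orders are of Wiberg's kind, in the IAO basis and the charges are IAO charges, at B3LYP-D3(BJ)/def2-SVP.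
B: How far has each bond come, then?
A: C4-C3 stands at 44% of its change in bond order at the transition state, and C5-B7 stands at 40% of its change in bond order. C4-C3 and C5-B7 are about equally far along at the transition state.
B: What about the passage as a whole?
A: Along the path C4-C3 and C5-B7 change together, and the path has a single stage. The transition state is central.
B: What happens meanwhile between boron and nitrogen?
A: The saddle point has a B7-N6 bond order of 0.88 at the transition state, beside an N6-C3 bond order of 1.39.
B: How high is the pass?
A: The setting, unless another is named: free energy (low modes after Grimme, 1 atm), ωB97X-D/def2-TZVP//B3LYP-D3(BJ)/def2-SVP, the gas phase, with a barrier measured from the minimum at the reactant end of the path. The calculation gives a barrier of 16.2 kcal/mol at ωB97X-D/def2-TZVP//B3LYP-D3(BJ)/def2-SVP in the gas phase, in free energy (low modes after Grimme, 1 atm), above the minimum at the reactant end of the path.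
B: And where does the step end?
A: It ends at a reaction energy of -23.2 kcal/mol at ωB97X-D/def2-TZVP//B3LYP-D3(BJ)/def2-SVP in the gas phase, in free energy (low modes after Grimme, 1 atm), between the minima at the two ends of the path.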